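Which groups sit on or next to the reacting atoms of `C[C:3]1=[C:5](c2ccccc2F)[CH2:4][CH:1]=[CH:7][CH2:8]1>>C[c:3]1[c:5](-c2ccccc2F)[cH:4][cH:1][cH:7][cH:8]1.[H][H]`? The reactant `C[C:3]1=[C:5](c2ccccc2F)[CH2:4][CH:1]=[CH:7][CH2:8]1` is a six-membered carbon ring with two double bonds, C5-C3 and C7-C1, and two methylene carbons, C4 and C8. C3 carries a methyl group. C5 carries a phenyl ring with a fluorine on the carbon next to its point of attachment. C4 stands beside C5, and C8 stands beside C3. C1 and C7 carry one hydrogen each and no substituent.

As drawn, from left to right, this step is a loss of dihydrogen from a cyclohexa-1,4-diene to an arene.

Which hydrogens take part? H4 stands on C4 and H8 stands on C8. Three ring bonds separate C4 from C8 along either way round the ring. Each of these two carbons also bears another hydrogen, and that one stays in place.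

Which bonds to hydrogen change? Two bonds break, C4-H4 and C8-H8, and one forms, H4-H8. The two hydrogens leave as dihydrogen, `[H][H]`.

What happens in the ring? It keeps its six carbons, and no carbon-carbon bond forms or breaks as drawn. C4-C5, C4-C1, C3-C8 and C8-C7 are single bonds in the reactant, and each gains double-bond character. C5-C3 and C7-C1 are the double bonds of the reactant, and each drops to a bond of the arene ring.

What is new in the product `C[c:3]1[cH:8][cH:7][cH:1][cH:4][c:5]1-c1ccccc1F`? The new feature is the benzene ring, in which C4 and C8 now bear one hydrogen each. Its methyl group stands on C3 and its fluorophenyl group on C5.

B3LYP-D3(BJ)/def2-SVP, gas phase, for energies, geometries and harmonic frequencies alike; in this class one molecule passes through the saddle point, and both barriers count from the reactant at its lowest located minimum.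

Zero-point energy is what a molecule's vibrations keep at absolute zero; a barrier takes in its change from starting point to saddle point.

A correction of -4.4 kcal/mol leads from 45.7 kcal/mol in electronic energy to 41.3 kcal/mol with zero-point energy.

74 reactions counted for the class: a median correction of -4.6 kcal/mol, four in five between -5.0 kcal/mol and -4.4 kcal/mol.

What to try on a further reaction of the class: take off 4.6 kcal/mol, allow a margin of 0.4 kcal/mol; at least four cases in five stayed inside that.

Here: 41.1 kcal/mol with the median correction, 41.3 kcal/mol by the calculation: 0.2 kcal/mol apart, inside the margin.

How often such an estimate holds was counted on some computed cases of the class; for further cases it may hold less often.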